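`C=C/[CH:9]=[N+:4](/C)[O-:6].FC(F)(F)[C:7]#[CH:5]`

The bonds that have to be made are C9-C7 and O6-C5, in the reaction as drawn: `C=C/[CH:9]=[N+:4](/C)[O-:6].FC(F)(F)[C:7]#[CH:5]>>C=C[C@H:9]1[N:4](C)[O:6][CH:5]=[C:7]1C(F)(F)F`. As drawn, from left to right, this step is a 1,3-dipolar cycloaddition of a nitrone to an alkyne. The nitrone carries its reacting atoms in a chain of three, C9, N4 and O6. C9 is a carbon bearing one hydrogen and a vinyl group; N4 bears a methyl group and a formal positive charge, and O6, bonded to nothing but N4, bears a formal negative charge. The alkyne is a terminal one: C5 bears a hydrogen, and C7 bears a trifluoromethyl group. Each end of the three-atom chain meets one of the two alkyne carbons, and the drawing fixes which: C9 goes to C7, the carbon with the trifluoromethyl group, and O6 goes to C5, the carbon with the hydrogen. Nothing is drawn as broken outright. Instead the double bond C9-N4 drops to a single bond, and the triple bond C7-C5 becomes a double bond. The vinyl group's own carbon-carbon double bond is drawn unchanged, as are the three carbon-fluorine bonds. At the saddle point the reacting atoms form a ring of five atoms. The product is a neutral five-membered ring of C9, N4, O6, C5 and C7, with the formal charges gone. C9 is now a stereocentre, drawn as one configuration, and bears C7 beside its hydrogen and vinyl group; C5 now bears O6, and C7 keeps the trifluoromethyl group, with the double bond between C5 and C7. On geometries from B3LYP-D3(BJ)/def2-SVP throughout: electronic energies in the gas phase, with barriers from the separated molecules. +5.3 kcal/mol: by so much this step's barrier moves from B3LYP-D3(BJ)/def2-SVP, 4.6 kcal/mol, to B3LYP-D3(BJ)/def2-TZVP, 9.9 kcal/mol. The 194 steps of its class computed alike show +4.6 kcal/mol in the median for that change, eight of ten between +3.8 kcal/mol and +5.4 kcal/mol: this step lies inside that span. In eight of ten or more of these steps the class's median, added to the barrier at B3LYP-D3(BJ)/def2-SVP, gave the barrier at B3LYP-D3(BJ)/def2-TZVP to within 0.8 kcal/mol: on a next step of the class computed alike allow for that much. For this step too the sum came within the allowance: 9.2 kcal/mol, 0.7 kcal/mol from its barrier at B3LYP-D3(BJ)/def2-TZVP; with nothing added the two barriers lie 5.3 kcal/mol apart; this step is itself among the 194 steps counted.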